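The bonds to sort out in `N#CC[N:6]=[N+:7]=[N-:5].N#C[C:8]#[CH:9]>>N#CC[n:6]1[n:7][n:5][c:8](C#N)[cH:9]1` are N6-C9 and N5-C8, the two new ones, plus N7-N5 and C9-C8, which join the same pairs of atoms on both sides of the arrow. The step drawn here, read from left to right, is a 1,3-dipolar cycloaddition of an azide to an alkyne.

Azide partner, for my own reference: `N#CC[N:6]=[N+:7]=[N-:5]`. The chain runs N6, N7, N5. N6 carries the cyanomethyl group, a methylene carbon with a cyano group on it, and is drawn with a double bond to N7. N7 is the middle atom, with a formal plus charge, and N5 is the free end, with a formal minus charge and a double bond to N7.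

Alkyne partner: `N#C[C:8]#[CH:9]`. Its reacting atoms are C8 and C9, joined by a triple bond. C8 bears a cyano group and C9 bears a hydrogen. Each molecule therefore brings one cyano group, but on the azide it stands one carbon away from the reacting atom N6, while on the alkyne it sits directly on the reacting atom C8.

The pairing to remember: the free end N5 bonds to the cyano-bearing C8, and the substituted N6 bonds to the hydrogen-bearing C9.

The product `N#CC[n:6]1[n:7][n:5][c:8](C#N)[cH:9]1` is a neutral triazole, and its five-membered ring is what is new. N6 now bears the cyanomethyl group and is bonded to C9, C8 bears its cyano group and is bonded to N5, and C9, still with its hydrogen, stands in the ring between N6 and C8.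

On geometries from B3LYP-D3(BJ)/def2-SVP throughout: electronic energies in the gas phase, with barriers from the separated molecules. -2.0 kcal/mol: by so much this step's barrier moves from M06-2X/def2-TZVP, 20.6 kcal/mol, to ωB97M-V/def2-TZVP, 18.6 kcal/mol. Over 131 steps of the class, computed alike, that change has a median of -2.7 kcal/mol; its middle eight tenths run from -3.2 kcal/mol to -2.3 kcal/mol: this step lies over the upper end of that span. The barrier at M06-2X/def2-TZVP with the class's median added came within 0.5 kcal/mol of the barrier at ωB97M-V/def2-TZVP in eight of ten or more of these steps: allow for as much on a next step of the class. This step's own sum, 17.9 kcal/mol, misses its barrier at ωB97M-V/def2-TZVP by 0.7 kcal/mol: more than the allowance; without the median added the miss is 2.0 kcal/mol; this step is itself among the 131 steps counted.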